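`[Pd+:2](<-[P:5](C1CCCCC1)(c1c(-c2c(OC)cccc2OC)cccc1)C1CCCCC1)([c:1]1c(C#N)c2c([nH]1)cccn2)<-[OH:3][B-:4](O)([c:6]1sccc1)O>>[Pd:2]([c:1]1[nH]c2cccnc2c1C#N)(<-[OH:3][B:4](O)O)(<-[P:5](C1CCCCC1)(C1CCCCC1)c1c(-c2c(OC)cccc2OC)cccc1)[c:6]1sccc1`

Start at the thiophene end of this drawing. C6 is the ring carbon beside sulfur, and it sits on B4, a boron carrying hydroxy groups and O3. That oxygen, itself part of a hydroxy group, hands its electrons to Pd2, the cationic metal centre, and the chain reads thiophene, boron, oxygen, palladium. The step is the transmetalation of an aryl boronate to palladium. Carry on through the metal and you reach C1, a carbon of the pyrrole ring in a pyrrole fused to pyridine; it stands beside the pyrrole nitrogen, with a cyano group on the next ring carbon. A neural network potential named OrbMol v2 produced both geometries and energies. Pd2 carries dimethoxybiphenylyl dicyclohexylphosphine through P5. In the end drawing the thiophene ring sits on Pd2 along with C1, while B4 stays attached through O3 and carries hydroxy groups alone. Pd2-C6 forms and C6-B4 breaks.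

The drawing leaves plenty open. How far along is each of those bonds at the top? Does B4 keep its tetrahedral shape or open up on the way? Which groups face each other across the metal at the top? And how tall is the climb? The potential stands in for ωB97M-V in def2-TZVPD.

Now the shape. At the start C6 is bound to B4 and already reaches the fourth site on Pd2. The travelling bonds come first. Pd2-C6 runs from 2.31 Å through 2.13 Å at the top to 2.03 Å. C6-B4 runs from 1.66 Å at the outset to 2.03 Å at the top. Keep an eye on B4 as the walk goes on. The sum of the three oxygen-boron-oxygen angles at B4 goes from 331° at the outset to 344° at the top and to 360° at the finish. At the outset B4-O3 is 1.54 Å, at the top 1.47 Å, at the finish 1.41 Å. Then look around the metal. At the top C6 stands opposite P5, and O3 opposite C1. The angle C1-Pd2-O3 is 175° at the outset, 172° at the top and 173° at the finish. At the top the angle C1-Pd2-C6 comes to 92°; it is 105° at the outset and 87° at the finish. Pd2-P5 moves from 2.28 Å through 2.32 Å at the top to 2.37 Å.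

On to the energies. The scale is gas-phase electronic energy, from the starting form, unless noted. The path crosses a saddle point 10.1 kcal/mol above the start in electronic energy. The path was followed from a single initial conformer. The thermal count gives 9.7 kcal/mol as the free energy of activation at 298 K (low modes treated after Grimme). The profile also holds a barrier of 11.9 kcal/mol in electronic energy for the way back. Counted from the start, the final form is 1.8 kcal/mol lower in electronic energy. In free energy at 298 K, end minus start is -2.5 kcal/mol. The other steps of the cycle were not calculated.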